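`N#Cc1cccc([CH2:8][C:9](=[O:7])[N-:5][Cl:1])c1`

A: C8-N5 has to form, while C8-C9 and N5-Cl1 have to break. The step as drawn is `N#Cc1cccc([CH2:8][C:9](=[O:7])[N-:5][Cl:1])c1>>N#Cc1cccc([CH2:8][N:5]=[C:9]=[O:7])c1.[Cl-:1]`.

B: What stands on the left, atom by atom?

A: A ring of six carbons carries a cyano group and, meta to it, the methylene carbon C8. C8 is bonded to the carbonyl carbon C9, which holds O7 and the nitrogen N5. N5 bears the negative charge and also Cl1.

B: And on the right?

A: N5 stands between C8 and C9, and C9 is double bonded to N5 and to O7. Cl1 has left as the chloride ion, which now carries the negative charge. The cyano group is drawn alike on both sides.

A: As drawn, from left to right, this step is a Hofmann rearrangement of an N-haloamide anion to an isocyanate and a halide ion.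

B: So N5 trades its neighbour Cl1 for C8 and keeps C9, while C9 gives up C8 and keeps O7. Let us follow that along the path. What are the terms?

A: One convention: what follows is electronic energy at B3LYP-D3(BJ)/ma-def2-SVP (with p functions on hydrogen) in a conductor-like polarizable continuum model of water wherever nothing else is named, with each barrier counted from the minimum at the reactant end of the path; the geometries were optimised in that medium too. By bond order is meant the Wiberg bond order in the IAO basis.

B: Where does the transition state lie, and how do C8-N5, C8-C9 and N5-Cl1 stand there?

A: The transition state comes at 37% of the stretch of the path in which the bonds change. 37% into the stretch of the path in which the bonds change, the electronic energy at B3LYP-D3(BJ)/ma-def2-SVP (with p functions on hydrogen) in a conductor-like polarizable continuum model of water stands at 14.8 kcal/mol above the minimum at the reactant end of the path; C8-N5 is 2.11 Å long (bond order 0.26), C8-C9 is 1.76 Å long (0.54), N5-Cl1 is 2.44 Å long (0.31).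

B: How far have the bond changes come there on average?

A: Judged by how far the bond changes have come at the transition state, 44% on average (under 40% early, over 60% late), the transition state is central; the per cent of the stretch says where it lies on the way, which is another measure.

B: How high is the barrier?

A: In the calculation the climb is a 14.8 kcal/mol barrier in electronic energy above the minimum at the reactant end of the path at B3LYP-D3(BJ)/ma-def2-SVP (with p functions on hydrogen) in a conductor-like polarizable continuum model of water. Right beside it stands a 22.3 kcal/mol barrier in electronic energy above the minimum at the reactant end of the path at ωB97M-V/def2-TZVP//B3LYP-D3(BJ)/ma-def2-SVP (with p functions on hydrogen) in a conductor-like polarizable continuum model of water.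

B: Do N5-Cl1 and C8-N5 change together or one after the other?

A: Along the path N5-Cl1 changes before C8-N5. N5-Cl1 is half changed at 30% of the stretch of the path in which the bonds change, and C8-N5 is half changed at 56% of that stretch. The path runs in one stage.

B: Now follow C8-N5 and N5-Cl1 onward: where do they stand?

A: 74% into the stretch of the path in which the bonds change, the electronic energy at B3LYP-D3(BJ)/ma-def2-SVP (with p functions on hydrogen) in a conductor-like polarizable continuum model of water stands at 9.2 kcal/mol below the minimum at the reactant end of the path; C8-N5 is 1.74 Å long (bond order 0.71), C8-C9 is 2.06 Å long (0.13), N5-Cl1 is 2.86 Å long (0.01). At 74% of that stretch the path is not yet at its end: the energy there lies 32.8 kcal/mol above the minimum at the product end of the path. The calculation gives a reaction energy in electronic energy between the minima at the two ends of the path at B3LYP-D3(BJ)/ma-def2-SVP (with p functions on hydrogen) in a conductor-like polarizable continuum model of water that comes to -42.0 kcal/mol. B3LYP-D3(BJ)/ma-def2-SVP puts this step's reaction energy too low: on the same geometries ωB97M-V/def2-TZVP gives -34.4 kcal/mol.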